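Which bonds have to be made, and which broken, in `Fc1ccc(/[CH:2]=[S+:3]/[O-:6])cc1.FC(F)(F)[C:5]#[CH:4]>>Fc1ccc([C@@H:2]2[S:3][O:6][CH:4]=[C:5]2C(F)(F)F)cc1`? The step drawn here, read from left to right, is a 1,3-dipolar cycloaddition of a sulfine (a thiocarbonyl oxide) to an alkyne.

Two bonds have to be made. C2-C5 joins the sulfine carbon to the alkyne carbon that bears the trifluoromethyl group, and O6-C4 joins the sulfine oxygen to the terminal alkyne carbon. No bond has to be broken outright. Two drawn bonds change their order instead: C2-S3 drops to a single bond, and the triple bond C5-C4 drops to a double bond. O6-S3 is drawn as a single bond on both sides of the arrow.

What does each molecule bring to the step? The sulfine `[O-:6]/[S+:3]=[CH:2]/c1ccc(F)cc1` has a double bond between C2 and S3, and S3 is also bonded to O6. As drawn, S3 carries a formal positive charge and O6 a formal negative charge. The alkyne `[CH:4]#[C:5]C(F)(F)F` has its triple bond between C4 and C5, with C4 at the end of the chain.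

Which groups stand at the reacting atoms? C2 bears one hydrogen and a benzene ring, and that ring has a fluorine atom para to C2. C4 bears one hydrogen. C5 bears the trifluoromethyl group. S3 and O6 bear no further group.

What comes out at the other end? The product `Fc1ccc([C@@H:2]2[S:3][O:6][CH:4]=[C:5]2C(F)(F)F)cc1` keeps every atom of both reactants. Its ring runs from C2 to S3, on to O6, then to C4 and C5, and back to C2. The formal charges on S3 and O6 are gone, and C5-C4 is the double bond of that ring. C2 is now bonded to four different groups: the hydrogen, the fluorinated benzene ring, S3 and C5. The product is drawn with one configuration at this carbon. C2 and C5 are neighbours in the ring, so the fluorinated benzene ring and the trifluoromethyl group stand on adjacent ring atoms.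

What lies between the two ends? At the saddle point the reacting atoms form a ring of five atoms: C2, S3, O6, C4 and C5. How far have C2-C5 and O6-C4 come at that point, and where does it stand among the steps of this class?

Energies are electronic, at B3LYP-D3(BJ)/def2-SVP in the gas phase, counted from the complex of the two partners; how far a bond has come means the share made of its change in Wiberg bond order between the path's two ends. 13.4 kcal/mol is the barrier, -60.9 kcal/mol the reaction energy. The saddle point has C2-C5 at 2.35 Å (bond order 0.26) and O6-C4 at 2.01 Å (bond order 0.35).

On the mean the two forming bonds have come 28% of their way at the saddle point; the 405 steps of its class computed alike show a median of 30%, eight of ten between 28% and 31%: this step lies at the lower edge of that span, within a point of its end. Cut in two at their median reaction energy, -57.5 kcal/mol, these steps stand so: the more downhill half has its saddle points at a median of 29%, the other half at 30%: within a point of each other: in this class the two halves do not part; this step is of the more downhill half. The 87 classes computed alike, cut in three by their median reaction energies: in the most downhill third (-107.9 kcal/mol to -31.5 kcal/mol) the classes' saddle points lie at a median of 27%, in the middle third at 39%, in the third at the uphill end (-9.5 kcal/mol to +39.7 kcal/mol) at 51%; this step's class, at -57.5 kcal/mol, is of the first third; for related steps textbooks know this direction, the more downhill the earlier the saddle point, as the Hammond postulate. Eight of ten or more of the steps of this step's class keep within 2 points of its median; allow for as much on a next step of the class. The def2-SVP basis is too small for the bonds of oxidised sulfur. On the same geometries the more reliable ωB97M-V/def2-TZVP gives this step a barrier of 20.0 kcal/mol and a reaction energy of -53.7 kcal/mol. At ωB97M-V/def2-TZVP the median reaction energy for this step's class would be about -50 kcal/mol in place of -57.5 kcal/mol.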